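The question is how high the barrier of this step lies, and how the quoted number changes with its starting point, level and medium. In the drawing `C/[CH:3]=[CH:7]\[CH:2]=[O:4].CCO[CH:1]=[C:9](C)C>>CCO[C@H:1]1[O:4][CH:2]=[CH:7][C@H:3](C)[C:9]1(C)C`, C3 carries a methyl group and is doubly bonded to C7, which leads through C2 to the aldehyde oxygen O4. C1 carries an ethoxy group and is doubly bonded to C9, which bears two methyl groups. The new bonds are C3-C9 and O4-C1, and they close a six-membered ring. In the same step C3-C7, C2-O4 and C1-C9 each drop to a single bond, and C7-C2 rises to a double bond. The step drawn here, read from left to right, is a hetero-Diels-Alder reaction of a heterodiene with an alkene.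

From these structures the forecaster expected the methyl groups on C9 and C3 to push the barrier up. The forecaster reasoned that the two methyl groups on C9 should also make that carbon more nucleophilic, which is probably mistaken: they push pi density toward C1, and it is the ethoxy group that makes C9 nucleophilic. The forecaster reasoned that the cis geometry of the aldehyde should lower the barrier and the reaction energy as well. The forecaster expected a negative reaction energy because pi bonds would give way to sigma bonds, and it expected the new quaternary center at C9 to temper that gain.

For all that comes next, the level is ωB97M-V/def2-TZVP//B3LYP-D3(BJ)/def2-SVP in the gas phase, the energies are given in electronic energy and a barrier is counted from the separated molecules, unless something else is named. The path computed for this step runs through the endo saddle point. The calculation gives a barrier that comes to 21.3 kcal/mol above the separated molecules, in electronic energy at ωB97M-V/def2-TZVP//B3LYP-D3(BJ)/def2-SVP in the gas phase. The blind forecast of 21.0 kcal/mol for the barrier in electronic energy above the separated molecules at ωB97M-V/def2-TZVP//B3LYP-D3(BJ)/def2-SVP in the gas phase came out 0.3 kcal/mol too low, which counts as a hit.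

The same saddle point can also be counted from the complex at the reactant end of the path, which brings a barrier that comes to 27.2 kcal/mol above the complex of the two partners, in electronic energy at ωB97M-V/def2-TZVP//B3LYP-D3(BJ)/def2-SVP in the gas phase. The distance between the two zeros can also be read at the level used for the geometries. Counted from the complex of the two partners the barrier in electronic energy at B3LYP-D3(BJ)/def2-SVP in the gas phase is 7.9 kcal/mol higher than counted from the separated molecules. The depth of the complex is no sharp number here: in a double-zeta basis close partners borrow each other's basis functions, and that lowers both the complex and the transition state by a few kcal/mol against the separated molecules.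

Now the level of theory, with the geometries kept. Side by side, on the geometries optimised at B3LYP-D3(BJ)/def2-SVP, the saddle point's and those of the minima on both sides, the barrier in electronic energy above the separated molecules in the gas phase comes to 16.5 kcal/mol at B3LYP-D3(BJ)/def2-SVP, 27.5 kcal/mol at B3LYP/6-31G(d), 21.1 kcal/mol at M06-2X/def2-TZVP, 19.0 kcal/mol at ωB97X-D/def2-SVP and 21.3 kcal/mol at ωB97M-V/def2-TZVP. Each shift can also be stated on its own. With B3LYP-D3(BJ)/def2-SVP as the reference, B3LYP/6-31G(d)//B3LYP-D3(BJ)/def2-SVP gives a barrier, counted from the separated molecules, that is 11.0 kcal/mol higher, in electronic energy in the gas phase. Likewise, with B3LYP-D3(BJ)/def2-SVP as the reference, M06-2X/def2-TZVP//B3LYP-D3(BJ)/def2-SVP gives a barrier, counted from the separated molecules, that is 4.6 kcal/mol higher, in electronic energy in the gas phase. In the same way, with B3LYP-D3(BJ)/def2-SVP as the reference, ωB97X-D/def2-SVP//B3LYP-D3(BJ)/def2-SVP gives a barrier, counted from the separated molecules, that is 2.5 kcal/mol higher, in electronic energy in the gas phase.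

The medium comes last. For acetonitrile, at B3LYP-D3(BJ)/def2-SVP, in electronic energy, a conductor-like polarizable continuum model of acetonitrile in place of the gas phase moves the barrier, counted from the separated molecules, by 0.1 kcal/mol: the two values count as about the same; next, at B3LYP-D3(BJ)/def2-SVP, in electronic energy, the SMD (solvation model based on density) continuum model of acetonitrile in place of the gas phase moves the barrier, counted from the separated molecules, by 0.2 kcal/mol: the two values count as about the same. For toluene, at B3LYP-D3(BJ)/def2-SVP, in electronic energy, a conductor-like polarizable continuum model of toluene in place of the gas phase moves the barrier, counted from the separated molecules, by 0.1 kcal/mol: the two values count as about the same; next, at B3LYP-D3(BJ)/def2-SVP, in electronic energy, the SMD (solvation model based on density) continuum model of toluene in place of the gas phase raises the barrier, counted from the separated molecules, by 1.1 kcal/mol.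

The path ends in the product `CCO[C@H]1OC=C[C@H](C)C1(C)C`. The step yields a -29.1 kcal/mol reaction energy between the minima at the two ends of the path, in electronic energy at ωB97M-V/def2-TZVP//B3LYP-D3(BJ)/def2-SVP in the gas phase. It also shows a -23.4 kcal/mol reaction energy between the minima at the two ends of the path, in electronic energy at B3LYP-D3(BJ)/def2-SVP in the gas phase. The molecules show a -36.6 kcal/mol reaction energy between the separate, relaxed molecules of the two sides, in electronic energy at ωB97M-V/def2-TZVP//B3LYP-D3(BJ)/def2-SVP in the gas phase. The blind forecast of -26.0 kcal/mol for the reaction energy in electronic energy between the separate, relaxed molecules of the two sides at ωB97M-V/def2-TZVP//B3LYP-D3(BJ)/def2-SVP in the gas phase came out 10.6 kcal/mol too high.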